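How much of the new bond is actually there when this molecule stands at the top of its climb? Here is the step you have to think through: `C[C-:7]([CH:8]=[CH2:6])[N+:1](c1ccncc1)=[CH2:5]>>C[C:7]1=[CH:8][CH2:6][CH2:5][N:1]1c1ccncc1`. The step drawn here, read from left to right, is a 1,5-electrocyclisation of a C-vinyl azomethine ylide.

Start on the left and read the atoms with me. C7 carries the formal negative charge, a methyl group and a vinyl group made of C8 and C6. C7 is also bonded to N1, which carries the formal positive charge and a pyridine ring, and N1 is double-bonded to the methylene carbon C5. Now the right side: what has changed? The product is a neutral five-membered ring. One bond forms, C5-C6, between the two methylene ends. N1-C5 drops to a single bond, C8-C6 drops to a single bond, and C7-C8 rises to a double bond. The pyridine ring stays on N1, and the methyl group stays on C7.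

You now take three questions to the saddle point. How close are the two ends? How far has each bond changed? What happens to the charges on C5 and C6? First, a word on terms: the charges are IAO charges and the bond orders are of Wiberg's kind, in the IAO basis, at B3LYP-D3(BJ)/def2-SVP.

For the distance, the optimised saddle point has a C5-C6 distance of 2.53 Å at the transition state; compare a C5-C6 distance of 1.54 Å at the product end of the path. How much bond is that? The calculation finds a C5-C6 bond order of 0.40 at the transition state, and C5-C6 has covered 26% of the way to its product bond order. And the other three bonds at that point? They come out with an N1-C5 bond order of 1.27, a C7-C8 bond order of 1.45 and a C8-C6 bond order of 1.50.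

What about the charges? C5 has -0.34 e on C5 at the reactant end of the path, and then -0.27 e on C5 at the transition state. C6 has -0.35 e on C6 at the reactant end of the path, and then -0.34 e on C6 at the transition state.

Where on the path does this point lie? This is an early transition state, and the path runs in one stage.

Now for the energy. The level is ωB97M-V/def2-TZVP//B3LYP-D3(BJ)/def2-SVP in the gas phase, the energies are given in free energy (low modes after Grimme, 1 M) and a barrier is counted from the reactant at its lowest located minimum, unless something else is named. How high is the climb? Computed, it comes to a barrier of 10.1 kcal/mol in free energy (low modes after Grimme, 1 M) above the reactant at its lowest located minimum at ωB97M-V/def2-TZVP//B3LYP-D3(BJ)/def2-SVP in the gas phase. And where does the step end? The path finishes at a reaction energy of -46.9 kcal/mol in free energy (low modes after Grimme, 1 M) between the reactant and the product, each at its lowest located minimum at ωB97M-V/def2-TZVP//B3LYP-D3(BJ)/def2-SVP in the gas phase.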